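`Clc1ccccc1[C@@H:3]1[CH:8]=[CH:5][S:1]1`

Note to self: read the drawing before anything else. C3 carries an ortho-chlorophenyl group and one hydrogen, with S1 and C8 as its other two neighbours; C5 and C8 each carry one hydrogen. The step as drawn: `Clc1ccccc1[C@@H:3]1[CH:8]=[CH:5][S:1]1>>Clc1ccccc1/[CH:3]=[CH:8]/[CH:5]=[S:1]`. The step drawn here, read from left to right, is a four-electron ring opening of a 2H-thiete.

Left side: the reactant is a four-membered ring of one sulfur and three carbons, with one double bond inside the ring and the aryl group on the saturated ring carbon. That carbon is a stereocentre, drawn with a defined configuration. Right side: an open chain, a thioaldehyde joined through a carbon-carbon double bond to the aryl group.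

S1-C3 breaks, and that is the one bond gone; no pair of atoms is newly bonded on the product side. S1-C5 rises to a double bond. C8-C3 rises to a double bond. C5-C8 drops to a single bond. S1 is now terminal, with C5 as its one neighbour, and C5 keeps its hydrogen as the thioaldehyde carbon. C3 is no longer a stereocentre: its double bond to C8 is drawn trans, with the aryl group and C5 on opposite sides.

Reaction energies are differences between the reactant and the product, each at its lowest located minimum; the comparison is of electronic energies in the gas phase; the two levels differ in how the energy is computed, not in the structures: the geometries are those of B3LYP-D3(BJ)/def2-SVP. From M06-2X/def2-TZVP to ωB97M-V/def2-TZVP this step's reaction energy goes from -7.8 kcal/mol to -5.8 kcal/mol: a shift of +2.0 kcal/mol. Over 106 counted steps of this class, the same change of level shifts the reaction energy by +1.4 kcal/mol in the median, by +0.6 kcal/mol to +2.1 kcal/mol in eight of ten; this step is among those counted and lies inside that span. With a further step of this class in hand, add 1.4 kcal/mol to the value at M06-2X/def2-TZVP, and the result estimates that step's reaction energy at ωB97M-V/def2-TZVP, allowing 0.8 kcal/mol, that span's farthest reach from its median; what the margin covers is the shift's spread among the counted steps, not the error of either level; in this class the margin exceeds half of the median shift (0.8 kcal/mol against 1.4 kcal/mol): eight of ten counted steps shift the same way, by anything from +0.6 kcal/mol to +2.1 kcal/mol, so the rule gives the direction rather than the size. This step by the rule: -7.8 kcal/mol plus 1.4 kcal/mol comes to -6.4 kcal/mol; at ωB97M-V/def2-TZVP the calculation gives -5.8 kcal/mol, 0.6 kcal/mol away, inside the margin; the rule aside, 2.0 kcal/mol separates the value at M06-2X/def2-TZVP from the value at ωB97M-V/def2-TZVP.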